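Ethyl member: `CC(C)/[CH:4]=[S+:2]/[O-:6].CC/[CH:8]=[CH:3]\C>>CC[C@H:8]1[O:6][S:2][C@@H:4](C(C)C)[C@H:3]1C`

3-furyl member: `CC(C)/[CH:4]=[S+:2]/[O-:6].C/[CH:3]=[CH:8]\c1ccoc1>>CC(C)[C@H:4]1[S:2][O:6][C@@H:8](c2ccoc2)[C@H:3]1C`

The pair shown is made of two reactions of a single class: from left to right as drawn, a 1,3-dipolar cycloaddition of a sulfine (a thiocarbonyl oxide) to an alkene each time.

Same in the ethyl member and the 3-furyl member: the left-hand side is two separate molecules, the sulfine with an isopropyl group on C4 and an alkene with a methyl group on C3. The sulfine's chain runs C4, S2, O6, with a double bond between C4 and S2, a positive formal charge on S2 and a negative one on O6. The alkene has its double bond between C3 and C8. The right-hand side is one molecule with a five-membered ring, running C3, C4, S2, O6, C8 and back to C3, and it carries no formal charges. New on the right are C4-C3 and O6-C8: two bonds form. No pair of atoms bonded on the left is unbonded on the right. C4-S2 drops to a single bond, and C3-C8 drops to a single bond. The one changed group stands on C8: an ethyl group in the ethyl member, a 3-furyl group in the 3-furyl member. It is bonded directly to C8 on both sides, so it stands on an atom whose bonds change: an alkene carbon on the left, and on the right the ring carbon bonded to O6 and C3.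

The structures of reactants and products were optimised once, in the gas phase, and both media use them; lower means further towards the negative; at 1.0 kcal/mol or less apart, two reaction energies are too close to call; neither the kind of energy nor the level changes: each number is an electronic reaction energy at B3LYP-D3(BJ)/def2-SVP; both reaction energies are defined alike: the difference between the separate, relaxed molecules of the two sides, with the left-hand side subtracted.

Taken in the gas phase, the reaction energy is -45.3 kcal/mol in the ethyl member's case and -41.4 kcal/mol in the 3-furyl member's: the ethyl member is lower in reaction energy by 3.9 kcal/mol.

In a conductor-like polarizable continuum model of acetonitrile the ethyl member shows a reaction energy of -42.4 kcal/mol, the 3-furyl member one of -38.0 kcal/mol, so that the ethyl member lies 4.4 kcal/mol lower.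

The difference, the 3-furyl member's reaction energy less the ethyl member's, is what a formal exchange would cost or give: the 3-furyl member's reaction forwards together with the ethyl member's backwards.

Putting the conductor-like model of acetonitrile in place of the gas phase shifts the ethyl member's reaction energy by +2.9 kcal/mol and the 3-furyl member's by +3.4 kcal/mol; that takes the difference from +3.9 kcal/mol to +4.4 kcal/mol: a change of 0.5 kcal/mol.

For 480 pairs from 376 reactions of the class, a pair's difference changes by a median of 0.6 kcal/mol, against 3.4 kcal/mol for a reaction energy alone, both as sizes; in eight pairs out of ten the change is 1.1 kcal/mol or less; a lower member is named in the gas phase in 374 pairs; in the conductor-like model of acetonitrile that member stays lower in 338, gives way in none, and the call is too close in 36; this pair is part of that count.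

On a further pair from this class, no correction is applied: the difference in the gas phase is taken over in the conductor-like model of acetonitrile, and eight times out of ten that misses by 1.1 kcal/mol or less; the lower member stays the lower in 338 of 374 pairs that can be ranked; single reaction energies are shifted at least twice as much, 3.4 kcal/mol against 0.6 kcal/mol in the median; the 1.1 kcal/mol reflects how the differences scatter, not how accurate the continuum model is.

In this pair the difference changes by 0.5 kcal/mol, within the rule's 1.1 kcal/mol; and the ethyl member keeps the lower reaction energy from the gas phase to the conductor-like model of acetonitrile.

How often such an estimate holds was counted on some computed cases of the class; for further cases it may hold less often.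

Oxidised sulfur needs a larger basis than def2-SVP. The gas-phase reaction energies are better taken from ωB97M-V/def2-TZVP, which on the same geometries gives -37.4 kcal/mol for the ethyl member and -34.8 kcal/mol for the 3-furyl member.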